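Which bonds does the step `CC(=O)[N-:2]/[N+:9](C)=[N:4]/C.C[C:8]([N+](=O)[O-])=[CH2:7]>>CC(=O)[N:2]1[N:9](C)[N:4](C)[C@:8](C)([N+](=O)[O-])[CH2:7]1` make, between which labelled atoms, and which bonds does it give up?

The step drawn here, read from left to right, is a 1,3-dipolar cycloaddition of an azimine to an alkene.

N4-C8 and N2-C7 are the two bonds that form. Neither reactant loses an atom, and what is given up is one bond of each drawn double bond: N4-N9 drops to a single bond, and C8-C7 drops to a single bond. The azimine is an open chain of three nitrogens. N2 at one end carries an acetyl group and the formal negative charge; the middle atom N9 carries a methyl group and the formal positive charge; N4 at the other end carries a methyl group and is double-bonded to N9. In the alkene, C8 carries a methyl group and a nitro group, and C7 is a methylene end with two hydrogens. The product is one molecule built on a five-membered ring of three nitrogens and two carbons. The formal charges on N2 and N9 are gone, and each of the three ring nitrogens has three single bonds. C8, drawn with a defined configuration, is bonded to N4, C7, its methyl group and its nitro group. C7 is a ring methylene between N2 and C8.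

The comparison is of electronic energies in the gas phase; the two levels differ in how the energy is computed, not in the structures: the geometries are those of B3LYP-D3(BJ)/def2-SVP; by reaction energy is meant the difference between the separate, relaxed molecules of the two sides. The reaction energy of this step is -47.4 kcal/mol at M06-2X/def2-TZVP, -49.9 kcal/mol at ωB97M-V/def2-TZVP; that is a shift of -2.5 kcal/mol. Among the 232 steps counted for this class, the median shift is -2.1 kcal/mol, with eight of ten between -2.6 kcal/mol and -1.2 kcal/mol; this step, one of those counted, lies inside that span. On a further step of the class, its reaction energy at M06-2X/def2-TZVP less 2.1 kcal/mol stands for the one at ωB97M-V/def2-TZVP; 0.9 kcal/mol is the margin, that span's farthest reach from its median; the margin tells how well the one level can stand in for the other in this class, not how accurate either is. This step by the rule: -47.4 kcal/mol less 2.1 kcal/mol comes to -49.5 kcal/mol; the calculation at ωB97M-V/def2-TZVP has -49.9 kcal/mol; the difference, 0.4 kcal/mol, is inside the margin.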